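`C/[N:4]=[N:5]/[C:9](=O)[OH:8]`

Four atoms make up the ring in which everything happens at the saddle point: N4, N5, C9 and O8. The starting material is `C/N=N/C(=O)O`, written with labels as `C/[N:4]=[N:5]/[C:9](=O)[OH:8]`. A methyl group sits on N4, N4 is double-bonded to N5, and N5 carries the carboxylic acid carbon C9, which holds the hydroxyl oxygen O8. The product is `CN(O)N=C=O`, with labels `C[N:4]([N:5]=[C:9]=O)[OH:8]`. Reading one drawing against the other, the hydroxyl group leaves the carbon and ends up on the nitrogen that bears the methyl group. N4-O8 forms and O8-C9 breaks. N4-N5 drops to a single bond, and N5-C9 rises to a double bond, so the acid carbon ends as the middle atom of an isocyanate group attached to N4. The hydrogen stays on O8 throughout.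

The saddle point and the minima on either side of it were optimised at B3LYP-D3(BJ)/def2-SVP in the gas phase. The other levels are single points on those structures. As someone who reads barriers in papers and has to decide what to make of them, I want to know three things. How high is the climb for this hydroxyl shift? What happens to that figure when the dispersion term is left out? And what happens with another level altogether?

A word on conventions comes before any energy: what follows is electronic energy at B3LYP-D3(BJ)/def2-SVP in the gas phase wherever nothing else is named, with each barrier counted from the minimum at the reactant end of the path.

The shifts come before the barriers. For the same method with the dispersion term removed, the calculation finds this: set against B3LYP-D3(BJ)/def2-SVP, B3LYP/def2-SVP//B3LYP-D3(BJ)/def2-SVP moves the barrier, counted from the minimum at the reactant end of the path, by 0.6 kcal/mol, which counts as about the same, both in electronic energy in the gas phase. Going on to the third level, set against B3LYP-D3(BJ)/def2-SVP, M06-2X/def2-TZVP//B3LYP-D3(BJ)/def2-SVP raises the barrier, counted from the minimum at the reactant end of the path, by 7.9 kcal/mol, both in electronic energy in the gas phase.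

Now the barriers themselves, in that order of levels: keeping the structures of the saddle point and of the minima on both sides as B3LYP-D3(BJ)/def2-SVP gave them, the barrier in electronic energy above the minimum at the reactant end of the path in the gas phase is 68.2 kcal/mol at B3LYP-D3(BJ)/def2-SVP, 68.8 kcal/mol at B3LYP/def2-SVP and 76.1 kcal/mol at M06-2X/def2-TZVP.

What remains is the energy of the product side. Where does the isocyanate end up against the acid? At the geometry's own level the computed result is a reaction energy of 35.1 kcal/mol in electronic energy between the minima at the two ends of the path at B3LYP-D3(BJ)/def2-SVP in the gas phase. With the dispersion term removed, the step has a reaction energy of 35.4 kcal/mol in electronic energy between the minima at the two ends of the path at B3LYP/def2-SVP//B3LYP-D3(BJ)/def2-SVP in the gas phase. The third level gives a reaction energy of 36.5 kcal/mol in electronic energy between the minima at the two ends of the path at M06-2X/def2-TZVP//B3LYP-D3(BJ)/def2-SVP in the gas phase.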